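I start with the drawing, `C[C@@H:8]1[CH:9]=[C:7](c2cccc(F)c2)[CH2:2][C:6]1=[O:3]`. The carbonyl carbon is C6, double-bonded to O3. On one side C6 is joined to C2, a bare methylene. On the other side it is joined to C8, which carries a methyl group and one hydrogen. C9 sits next to C8 and carries only a hydrogen. C9 is double-bonded to C7. C7 carries a fluorophenyl group and is also bonded to C2. The ring has five atoms.

Which bonds have to change? I write out the whole reaction: `C[C@@H:8]1[CH:9]=[C:7](c2cccc(F)c2)[CH2:2][C:6]1=[O:3]>>C/[CH:8]=[CH:9]\[C:7](c1cccc(F)c1)=[CH2:2].[C-:6]#[O+:3]`. C8-C6 breaks. C2-C6 breaks. C8-C9 rises to a double bond. C7-C2 rises to a double bond. C9-C7 drops to a single bond. C6-O3 rises to a triple bond, and C6 leaves with O3 as carbon monoxide. The four carbons C8, C9, C7 and C2 remain as a diene.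

Now the fork. There are two paths, and the list of bonds is the same on both. They differ in the geometry of the new double bond at C8. The Z-alkene path starts from `C[C@@H:8]1[CH:9]=[C:7](c2cccc(F)c2)[CH2:2][C:6]1=[O:3]` and ends in `[CH2:2]=[C:7](/[CH:9]=[CH:8]\C)c1cccc(F)c1`. The E-alkene path starts from `C[C@H:8]1[CH:9]=[C:7](c2cccc(F)c2)[CH2:2][C:6]1=[O:3]` and ends in `[CH2:2]=[C:7](/[CH:9]=[CH:8]/C)c1cccc(F)c1`. The two reactants are mirror images, but either enantiomer can take either path. In the Z-alkene the methyl group and C7 lie on the same side of C8-C9. In the E-alkene they lie on opposite sides.

What would one expect from the structures alone? The forecaster pictured the groups on C8 and C2 rotating in a correlated way into the forming diene. The forecaster reasoned that C2 with only hydrogens would be indifferent. The forecaster reasoned that the methyl group on C8 would turn outward on the E-alkene path and inward on the Z-alkene path. It thought that the inward methyl group would press against a hydrogen on C2 and approach the aryl group on C7. The forecaster argued that the E-alkene would be the more stable isomer and that the transition state would already express part of that. The forecaster expected that the E-alkene path would have the lower barrier, and it guessed a size for the gap from the outward turn of the methyl group.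

Energies are given in electronic energy at ωB97M-V/def2-TZVP//B3LYP-D3(BJ)/def2-SVP in the gas phase, unless something else is named, and a barrier is counted from the reactant at its lowest located minimum. On the ordering of the two barriers, the blind forecast that the E-alkene path would have the lower barrier holds: the barrier in electronic energy above the reactant at its lowest located minimum at ωB97M-V/def2-TZVP//B3LYP-D3(BJ)/def2-SVP in the gas phase on the E-alkene path, 54.9 kcal/mol, is lower than that on the Z-alkene path, 60.3 kcal/mol. The blind forecast of 3.0 kcal/mol for the gap by which the E-alkene path would lie below the other, both barriers taken in electronic energy above the reactant at its lowest located minimum at ωB97M-V/def2-TZVP//B3LYP-D3(BJ)/def2-SVP in the gas phase, came out 2.4 kcal/mol too small.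

I go to the transition states now. Bond orders are Wiberg bond orders in the IAO basis and charges are IAO charges, at B3LYP-D3(BJ)/def2-SVP. How evenly do C8-C6 and C2-C6 let go on the Z-alkene path? C2-C6 and C8-C6 are about equally far along at the Z-alkene transition state. And where on the path do the two saddle points stand? The transition state is central in both paths.

Now I commit to the comparison of the two paths. The E-alkene path is favoured over the Z-alkene path, of the paths computed. In numbers, the barrier in electronic energy above the reactant at its lowest located minimum at ωB97M-V/def2-TZVP//B3LYP-D3(BJ)/def2-SVP in the gas phase of the E-alkene path lies 5.4 kcal/mol below that of the Z-alkene path.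

What sets the two transition states apart? I clear the shared part away. The two paths are about the same in the mean share of their change in bond order that the two breaking bonds have made, the charge on C8, the charge on C2 and the charge on C6, all at the transition state. Next I set the evenness of the two breaks side by side. The synchronicity at the E-alkene transition state, 0.93, is smaller than that at the Z-alkene transition state, 1.00. I turn to the two product sides. The reaction energy in electronic energy between the separate, relaxed molecules of the two sides at ωB97M-V/def2-TZVP//B3LYP-D3(BJ)/def2-SVP in the gas phase on the Z-alkene path, 27.2 kcal/mol, is higher than that on the E-alkene path, 24.8 kcal/mol. One more pair of barriers remains. The barrier in electronic energy above the reactant at its lowest located minimum at B3LYP-D3(BJ)/def2-SVP in the gas phase on the Z-alkene path, 58.0 kcal/mol, is higher than that on the E-alkene path, 52.9 kcal/mol.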